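What could the forecaster see, and what not? It could see the drawn step, `C/[N+:4]([CH2-:1])=[CH:6]\C.c1coc(C[C:9]#[CH:8])n1>>C[N:4]1[CH2:1][C:9](Cc2ncco2)=[CH:8][C@@H:6]1C`, and the bonds that change. Energies, lengths and charges lay out of its sight.

The step drawn here, read from left to right, is a 1,3-dipolar cycloaddition of an azomethine ylide to an alkyne. Partner A is `[CH2-:1]/[N+:4](C)=[CH:6]/C`, which bears C1, N4 and C6, and partner B is `[CH:8]#[C:9]Cc1ncco1`, which bears C8 and C9. As drawn, N4 stands between C1, a methylene end with a negative charge, and C6, which bears a methyl group. N4 has a positive charge and a methyl group of its own. C8 is the terminal alkyne carbon, and C9 bears the methylene that leads to the oxazole ring. Two bonds form, C6-C8 and C1-C9. A ring of five atoms closes from C1, N4, C6, C8 and C9, and the product shows C8-C9 as a double bond and C6-N4, double in the ylide, as a single bond.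

What could be reasoned from this alone? The forecaster reasoned that a dipole carrying only methyl groups would lie high and be very nucleophilic. It thought the alkyne would be essentially unactivated behind its methylene. One would expect a small orbital gap from the dipole side and a low barrier. The forecaster also reasoned that a plain alkyne should be less reactive than an activated alkene. The forecaster expected C6-C8 to be the shorter partial bond, since it joins the methyl-bearing C6 to the terminal C8. C1-C9 should be the longer one, with the substituted C9 at its end. The forecaster argued that a low barrier and a strongly exothermic ring closure should place the transition state early on the path.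

What has to be known at the start? Where the two new bonds stand at the saddle point. The optimised structure has C6-C8 measuring 2.55 Å at the transition state. The forecast of 2.25 Å for C6-C8 was 0.30 Å too short. And the other new bond? Here the saddle point has C1-C9 measuring 2.58 Å. The forecast of 2.35 Å for C1-C9 was 0.23 Å too short. For scale, the path closes with C6-C8 measuring 1.52 Å at the product end of the path and C1-C9 measuring 1.52 Å.

A distance needs a second gauge beside it. Bond orders are Wiberg bond orders in the IAO basis and charges are IAO charges, at B3LYP-D3(BJ)/def2-SVP. How far have the bonds come at the saddle point? The calculation has a bond order of 0.17 for C6-C8 at the transition state and a bond order of 0.17 for C1-C9. What of the bonds already drawn in the partners? The same structure has a bond order of 2.69 for C8-C9, a bond order of 1.36 for C6-N4 and a bond order of 1.32 for C1-N4. The two forming bonds have made 14% of their change in bond order on average. The blind forecast that the transition state would be early holds: this is an early transition state. Are the two new bonds in balance? C6-C8 and C1-C9 are about equally far along at the transition state, with a synchronicity of 1.00 at the transition state.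

The energies remain, and their terms need fixing. Unless something else is named, barriers are counted from the complex of the two partners and given in electronic energy, in the gas phase, at M06-2X/def2-TZVP//B3LYP-D3(BJ)/def2-SVP. What does the whole step release? Between its two ends the calculation has a reaction energy of -78.2 kcal/mol in electronic energy between the minima at the two ends of the path at M06-2X/def2-TZVP//B3LYP-D3(BJ)/def2-SVP in the gas phase. What does it cost to bring each partner to its shape at the saddle point? The electronic distortion energy of partner A at B3LYP-D3(BJ)/def2-SVP in the gas phase, 3.2 kcal/mol, is smaller than that of partner B, 4.7 kcal/mol. And what comes back once the partners meet there? The answer is an electronic interaction energy of -14.8 kcal/mol between the two distorted partners at the transition state at B3LYP-D3(BJ)/def2-SVP in the gas phase.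

That leaves the height of the barrier, and a sceptic asks for more than one level. With the saddle point and the minima on both sides kept as optimised at B3LYP-D3(BJ)/def2-SVP, the barrier in electronic energy above the complex of the two partners in the gas phase comes to 1.4 kcal/mol at B3LYP-D3(BJ)/def2-SVP, 1.9 kcal/mol at B3LYP/6-31G(d), 2.0 kcal/mol at B3LYP-D3(BJ)/def2-TZVP, 3.2 kcal/mol at ωB97X-D/def2-TZVP and 2.8 kcal/mol at M06-2X/def2-TZVP. The blind forecast of 12.0 kcal/mol for the barrier in electronic energy above the complex of the two partners at M06-2X/def2-TZVP//B3LYP-D3(BJ)/def2-SVP in the gas phase was 9.2 kcal/mol too high.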